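Let us begin at the reactant end of the path, where every bond of the heterocycle is still intact. Here is the step as drawn: `O=[N+]([O-])c1ccc(-c2ccc(-[c:2]3[o:9][c:4](=O)[s:7][n:3]3)o2)cc1>>O=[C:4]=[O:9].O=[N+]([O-])c1ccc(-c2ccc([C:2]#[N+:3][S-:7])o2)cc1`. As drawn, from left to right, this step is a loss of carbon dioxide from a 1,3,4-oxathiazol-2-one to a nitrile sulfide.

Read the left-hand side with me. You have a five-membered ring made of C2, O9, C4, S7 and N3. C4 carries an exocyclic carbonyl oxygen, and C2 carries a furan ring, which in turn bears a para-nitrophenyl group. Now read the right-hand side. C4 stands in carbon dioxide, double-bonded to O9 and to that carbonyl oxygen. C2 is triple-bonded to N3, N3 carries a formal positive charge, S7 carries a formal negative charge, and the furan ring is still attached to C2.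

Compare the two sides and you can see what the drawing demands: C2-O9 breaks, S7-C4 breaks, C4-O9 rises to a double bond and C2-N3 rises to a triple bond. The furan ring, the benzene ring and the nitro group look the same on both sides, so you can keep your eyes on the five ring atoms. Two things are open for you: the place of the transition state on the path and its height.

First, the conventions. The level is B3LYP-D3(BJ)/def2-SVP in the gas phase and the energies are given in electronic energy, unless something else is named; a barrier is counted from the minimum at the reactant end of the path. Bond orders are Wiberg bond orders in the IAO basis.

Now look at C2-O9 and S7-C4 at a point on the climb: at 23% of the stretch of the path in which the bonds change the electronic energy at B3LYP-D3(BJ)/def2-SVP in the gas phase is 23.6 kcal/mol above the minimum at the reactant end of the path, with C2-O9 at 1.70 Å (bond order 0.70), S7-C4 at 2.02 Å (0.79). Where does the transition state lie? The transition state lies at 51% of the stretch of the path in which the bonds change. Is that early or late for this step? Judged by how far the bond changes have come, the transition state is late. How high does it stand? The calculation gives a barrier in electronic energy above the minimum at the reactant end of the path at B3LYP-D3(BJ)/def2-SVP in the gas phase that comes to 35.7 kcal/mol. Right beside it stands a barrier in electronic energy above the minimum at the reactant end of the path at ωB97M-V/def2-TZVP//B3LYP-D3(BJ)/def2-SVP in the gas phase that comes to 44.3 kcal/mol. The path runs in one stage.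

Now stay with C2-O9 and S7-C4 on the other side of the saddle point, and read their lengths and bond orders for yourself: at 73% of the stretch of the path in which the bonds change the electronic energy at B3LYP-D3(BJ)/def2-SVP in the gas phase is 30.3 kcal/mol above the minimum at the reactant end of the path, with C2-O9 at 2.24 Å (bond order 0.08), S7-C4 at 2.45 Å (0.26). At 73% of that stretch the path is not yet at its end: the energy there lies 22.6 kcal/mol above the minimum at the product end of the path. For the step as drawn, the calculation finds a 7.7 kcal/mol reaction energy in electronic energy between the minima at the two ends of the path at B3LYP-D3(BJ)/def2-SVP in the gas phase. B3LYP-D3(BJ)/def2-SVP puts this step's reaction energy too low: on the same geometries ωB97M-V/def2-TZVP gives +18.3 kcal/mol.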